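`N=[C:8]=[O:3].N[O:2][CH:7]=O`

The bonds to make and break here run among C8, O3, C7 and O2 in `N=[C:8]=[O:3].N[O:2][CH:7]=O>>[H]/N=[C:8](\[O:3][CH:7]=O)[O:2]N`. Sorted by what happens to the bonds, this step stands with steps that start from two molecules, from a public data set, recomputed alike, in which likewise two carbon-oxygen bonds form, a carbon-oxygen bond breaks and a carbon-oxygen double bond becomes a single bond. The sorting looks at the changing bonds and at which of them share an atom, at nothing beyond in the molecules; the members hold up to 10 non-hydrogen atoms. One partner is isocyanic acid, a run of three heavy atoms: a nitrogen with one hydrogen, double-bonded to C8, and C8 double-bonded to O3. C8 carries no hydrogen, and O3 ends the chain. The other partner is hydroxylamine formylated on oxygen: O2 bears an amino group on one side and C7 on the other, and C7 bears one hydrogen and a doubly bonded oxygen, which makes it a formyl carbon. C8-O2 forms and C7-O2 breaks, with O2 and its amino group passing to C8. C7-O3 forms in the same step, which hands the formyl group to O3, and C8-O3 drops to a single bond. At the saddle point the reacting atoms C8, O3, C7 and O2 form a ring of four atoms. The product is a single molecule in which C8 bears the nitrogen with its hydrogen, by a double bond, and two singly bonded oxygens, O2 with the amino group and O3 with the formyl group; the hydrogen on nitrogen is drawn on the same side of that double bond as O3. Counted from the separated molecules: electronic energies, gas phase, geometries from B3LYP-D3(BJ)/def2-SVP throughout. This step's barrier is 44.0 kcal/mol at M06-2X/def2-TZVP and 42.2 kcal/mol at ωB97M-V/def2-TZVP: it moves by -1.8 kcal/mol. In its class, 102 steps computed alike, the same change comes to -2.1 kcal/mol in the median and to between -3.4 kcal/mol and -1.1 kcal/mol in eight of ten: this step lies inside that span. With the median of the class added, the barrier at M06-2X/def2-TZVP met the one at ωB97M-V/def2-TZVP within 1.3 kcal/mol in eight of ten or more of the counted steps; the same sum and allowance serve for a next step computed alike. This step itself: 44.0 kcal/mol at M06-2X/def2-TZVP against 42.2 kcal/mol at ωB97M-V/def2-TZVP, 1.8 kcal/mol apart; with the median added 41.9 kcal/mol, 0.3 kcal/mol apart: within the allowance. The 102 steps counted include this step.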